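Note to self, starting from what is drawn: `C/[N+:6]([CH2-:4])=[CH:8]\C#N.COC(=O)[CH:3]=[CH2:2]>>COC(=O)[C@@H:3]1[C@H:8](C#N)[N:6](C)[CH2:4][CH2:2]1`. Which groups sit at the reacting atoms? In the azomethine ylide `C/[N+:6]([CH2-:4])=[CH:8]\C#N`, C8 carries a cyano group and one hydrogen, and it is doubly bonded to N6. N6 carries a methyl group and the formal plus charge. C4 is a methylene end on N6 and carries the formal minus charge. So the three-atom stretch C4, N6, C8 has an unsubstituted carbon at one end and a cyano-bearing carbon at the other. In the alkene `COC(=O)[CH:3]=[CH2:2]`, C3 carries the methyl ester group, attached through its carbonyl carbon, and one hydrogen. C2 is the terminal methylene of the alkene and bears two hydrogens and nothing else.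

As drawn, from left to right, this step is a 1,3-dipolar cycloaddition of an azomethine ylide to an alkene.

Now the bonds, atom by atom. Two bonds form, both between carbons. The new bond C8-C3 joins the cyano-bearing carbon to the ester-bearing carbon. The new bond C4-C2 joins the two methylene carbons. C3-C2 drops to a single bond. C4-N6 is drawn as a single bond on both sides of the arrow. Nothing is drawn as breaking, and no atom leaves either partner.

Follow the ring in the product `COC(=O)[C@@H:3]1[C@H:8](C#N)[N:6](C)[CH2:4][CH2:2]1`: C3, C8, N6, C4, C2 and back to C3. That makes five ring atoms, four carbons and one nitrogen. The nitrogen N6 now has three single bonds and no formal charge, and its methyl group stays on it. The ester group stays on C3 and the cyano group stays on C8, so these two groups sit on neighbouring ring carbons. C4 and C2 are neighbouring ring methylenes, each with two hydrogens. C3 and C8 each keep one hydrogen, and both are stereocentres in the product, with the configuration as drawn. Of the two new bonds, then, one links two substituted carbons and the other links two unsubstituted ones.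

A bond's progress is the share made of its change in Wiberg bond order from end to end of the path; the energies, electronic, in the gas phase, at B3LYP-D3(BJ)/def2-SVP, count from the complex of the two partners. The barrier comes to 2.1 kcal/mol, the reaction energy to -40.2 kcal/mol. The saddle point has C8-C3 at 2.62 Å (bond order 0.17) and C4-C2 at 2.29 Å (bond order 0.32). On the mean the two forming bonds have come 21% of their way at the saddle point; the 258 steps of its class computed alike show a median of 27%, eight of ten between 20% and 30%: this step lies at the lower edge of that span, within a point of its end. Cut in two at their median reaction energy, -43.0 kcal/mol, these steps stand so: the more downhill half has its saddle points at a median of 26%, the other half at 27%: within a point of each other: in this class the two halves do not part; this step is of the less downhill half. Three classes computed alike, in the order of their median reaction energies, each with that median and with the median of how far the bonds have come at its saddle points: this step's own class, 258 steps: -43.0 kcal/mol, 27%; 2,117 steps of the kind a Claisen-type [3,3]-sigmatropic rearrangement of an allyl vinyl or allyl aryl ether, sulfide or amine: -16.3 kcal/mol, 44%; 382 steps of the kind an azide-tetrazole ring closure: +0.9 kcal/mol, 36%. In this step's class the bonds have come within 7 points of the class's median in eight of ten or more of the steps: so much to allow for on a next step of the class. For steps of this kind the more reliable ωB97M-V/def2-TZVP puts the reaction energy about 9 kcal/mol lower than B3LYP-D3(BJ)/def2-SVP does, which would make it about -49 kcal/mol for this step. At ωB97M-V/def2-TZVP the median reaction energy for this step's class would be about -52 kcal/mol in place of -43.0 kcal/mol. At ωB97M-V/def2-TZVP the median reaction energy for the azide-tetrazole ring closure would be about -5 kcal/mol in place of +0.9 kcal/mol, so over half of the steps counted for it are downhill, not uphill.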